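What barrier and what transition state belong to the step `CC(=O)/[CH:3]=[N+:6](\C)[CH2-:4].C[C:8](C(F)(F)F)=[CH2:1]>>CC(=O)[C@@H:3]1[N:6](C)[CH2:4][C@:8](C)(C(F)(F)F)[CH2:1]1`, read first from the structures alone and then from the calculation?

The forecaster pictured the two new bonds as quite different at the transition state. The step drawn here, read from left to right, is a 1,3-dipolar cycloaddition of an azomethine ylide to an alkene. Partner A is `[CH2-:4]/[N+:6](C)=[CH:3]/C(C)=O`, which bears C3, C4 and N6, and partner B is `[CH2:1]=[C:8](C)C(F)(F)F`, which bears C1 and C8. Two bonds form, C3-C1 and C4-C8, and C1-C8 and C3-N6 each drop to a single bond. C3 carries the acetyl group and C4 is the unsubstituted methylene end of the ylide, while C1 is a terminal methylene and C8 bears the methyl and trifluoromethyl groups. N6 carries a methyl group and the positive formal charge, and C4 carries the negative one. The product `CC(=O)[C@H]1C[C@@](C)(C(F)(F)F)CN1C` has a five-membered ring with one nitrogen atom.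

The forecaster reasoned that approach of C3 to the bare methylene C1 would be easy and that the acetyl group would make C3 the better acceptor of density from the alkene. C8 was expected to become a quaternary centre beside the trifluoromethyl group, and the forecaster concluded that the methylene C4 would have to work its way past both substituents on C8. The forecaster argued that C4-C8 should therefore trail C3-C1 by a clear margin at the saddle point. It guessed one length for each bond, with C3-C1 the shorter and C4-C8 the longer. The forecaster judged that the transition state would be early because the alkene would lack activation by conjugation and the ylide would sit high in energy. Both new bonds should then still be long at that point. The forecaster reasoned that the inductive pull of the trifluoromethyl group and the nucleophilic end C4 would keep the step polar enough to go, while the alkene would be only moderately activated. From this it guessed one figure for the barrier above the complex of the two partners.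

The geometry of the saddle point comes first. The optimised structure has C3-C1 at 2.37 Å at the transition state. The forecast of 2.20 Å for C3-C1 proved 0.17 Å too short. The second forming bond stands at C4-C8 at 2.37 Å. The forecast of 2.60 Å for C4-C8 proved 0.23 Å too long. For scale, the closed ring carries C3-C1 at 1.53 Å at the product end of the path and C4-C8 at 1.58 Å.

The electronic structure of the saddle point comes next. Charges are IAO charges and bond orders are Wiberg bond orders in the IAO basis, at B3LYP-D3(BJ)/def2-SVP. The new bonds carry a bond order of 0.29 for C3-C1 at the transition state and a bond order of 0.27 for C4-C8. Inside the two partners, the saddle point has a bond order of 1.56 for C1-C8 and a bond order of 1.40 for C4-N6. On average the two forming bonds stand at 28% of their change in bond order. Turning to the position of the saddle point on the path: the blind forecast that the transition state would be early holds: the saddle point is early. At the transition state, C3-C1 and C4-C8 are about equally far along, with a synchronicity of 0.99 at the transition state.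

The energies remain. Unless something else is named, an energy here is a free energy (harmonic, 1 atm) at ωB97M-V/def2-TZVP on geometries from B3LYP-D3(BJ)/def2-SVP in the gas phase and a barrier is counted from the complex of the two partners. Reaching the saddle-point geometry costs each partner energy, and the electronic distortion energy of partner A at B3LYP-D3(BJ)/def2-SVP in the gas phase, 8.5 kcal/mol, and that of partner B, 8.7 kcal/mol, are about the same. Against that stands an electronic interaction energy of -19.8 kcal/mol between the two distorted partners at the transition state at B3LYP-D3(BJ)/def2-SVP in the gas phase. The path as a whole has a -45.2 kcal/mol reaction energy at ωB97M-V/def2-TZVP//B3LYP-D3(BJ)/def2-SVP in the gas phase, in free energy (harmonic, 1 atm), between the minima at the two ends of the path. For the barrier itself, on the geometries optimised at B3LYP-D3(BJ)/def2-SVP, the saddle point's and those of the minima on both sides, the barrier in free energy (harmonic, 1 atm) above the complex of the two partners in the gas phase comes to 8.7 kcal/mol at B3LYP-D3(BJ)/def2-SVP, 10.7 kcal/mol at B3LYP-D3(BJ)/def2-TZVP, 6.8 kcal/mol at PBE0-D3(BJ)/def2-SVP, 12.0 kcal/mol at ωB97X-D/def2-TZVP and 10.3 kcal/mol at ωB97M-V/def2-TZVP. The blind forecast of 16.5 kcal/mol for the barrier in free energy (harmonic, 1 atm) above the complex of the two partners at ωB97M-V/def2-TZVP//B3LYP-D3(BJ)/def2-SVP in the gas phase proved 6.2 kcal/mol too high.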